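`COC[N+:7](=[CH2:1])[B-:2](F)(F)[CH2:6]/[CH:3]=[CH:8]/C`

C8-C1 has to form and C6-B2 has to break in `COC[N+:7](=[CH2:1])[B-:2](F)(F)[CH2:6]/[CH:3]=[CH:8]/C>>COC[N:7]([CH2:1][C@@H:8](C)[CH:3]=[CH2:6])[B:2](F)F`. What does the drawing itself establish? C6 is a methylene end held on B2, which carries two fluorines and a formal negative charge. C3 and C8 share a double bond, and C8 bears the methyl group. C1 is a methylene end doubly bonded to N7, which carries the methoxymethyl group, a formal positive charge and the bond to B2. Walk from C1 through N7, B2, C6 and C3 to C8, and the chain closes on six atoms. The product side names further changes: C3-C6 rises to a double bond, C8-C3 drops to a single bond, N7-C1 drops to a single bond, and the formal charges on N7 and B2 are gone.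

The step drawn here, read from left to right, is a transfer of the allyl group from boron to the imine carbon within the adduct of an allylborane with an imine, over a ring of six, giving an aminoborane.

The optimised saddle point has these six atoms in a chair. What remains open is a number. How high is that saddle point, from which point is the height counted, and what happens to it when the level of theory changes?

A barrier is a usable number only once its terms are named: the level is ωB97M-V/def2-TZVP//B3LYP-D3(BJ)/def2-SVP in the gas phase, the energies are given in electronic energy and a barrier is counted from the reactant at its lowest located minimum, unless something else is named. On those terms the calculation finds a barrier of 5.8 kcal/mol in electronic energy above the reactant at its lowest located minimum at ωB97M-V/def2-TZVP//B3LYP-D3(BJ)/def2-SVP in the gas phase.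

A careful reader now asks about the zero. The minimum at the reactant end of the path is a starting point of its own, so it has to be checked separately. Counted from there, the climb comes out as a barrier of 5.8 kcal/mol in electronic energy above the minimum at the reactant end of the path at ωB97M-V/def2-TZVP//B3LYP-D3(BJ)/def2-SVP in the gas phase.

And what does the level do while the geometries stay fixed? On the geometries optimised at B3LYP-D3(BJ)/def2-SVP, the saddle point's and those of the minima on both sides, the barrier in electronic energy above the reactant at its lowest located minimum in the gas phase comes to 3.2 kcal/mol at B3LYP-D3(BJ)/def2-SVP, 4.4 kcal/mol at B3LYP/6-31G(d), 2.9 kcal/mol at B3LYP-D3(BJ)/6-31G(d), 5.6 kcal/mol at ωB97X-D/def2-TZVP and 5.8 kcal/mol at ωB97M-V/def2-TZVP.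

How large is each move against the level of the geometries themselves? For one comparison, from B3LYP-D3(BJ)/def2-SVP to B3LYP/6-31G(d)//B3LYP-D3(BJ)/def2-SVP the barrier, counted from the reactant at its lowest located minimum, rises by 1.2 kcal/mol; both barriers are in electronic energy in the gas phase. For another, from B3LYP-D3(BJ)/def2-SVP to B3LYP-D3(BJ)/6-31G(d)//B3LYP-D3(BJ)/def2-SVP the barrier, counted from the reactant at its lowest located minimum, moves by 0.3 kcal/mol: the two values count as about the same; both barriers are in electronic energy in the gas phase. And for a third, from B3LYP-D3(BJ)/def2-SVP to ωB97X-D/def2-TZVP//B3LYP-D3(BJ)/def2-SVP the barrier, counted from the reactant at its lowest located minimum, rises by 2.4 kcal/mol; both barriers are in electronic energy in the gas phase.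

Where does the step lead? The calculation assigns the step a -27.5 kcal/mol reaction energy in electronic energy between the minima at the two ends of the path at B3LYP-D3(BJ)/def2-SVP in the gas phase. It also gives the path a -29.8 kcal/mol reaction energy in electronic energy between the minima at the two ends of the path at ωB97M-V/def2-TZVP//B3LYP-D3(BJ)/def2-SVP in the gas phase.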